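`C[B:9](C)[C:1](C)(C)[C:6](C(F)F)=[O:2]`

How high is the barrier of this step, if one saddle point can carry several numbers?

Let us begin with the drawing and work forward. B9 carries two methyl groups and sits on C1. C1 carries two methyl groups of its own and is joined to the carbonyl carbon C6. C6 bears a difluoromethyl group and a double bond to O2. The whole change, as drawn, is `C[B:9](C)[C:1](C)(C)[C:6](C(F)F)=[O:2]>>C[B:9](C)[O:2][C:6](C(F)F)=[C:1](C)C`. As drawn, from left to right, this step is a 1,3-shift of boron from carbon to oxygen in an alpha-boryl ketone. Reading across the arrow, B9-C1 breaks and B9-O2 forms. C1-C6 rises to a double bond, and C6-O2 drops to a single bond.

What could one foresee from that alone? The forecaster reasoned that a boron with only two methyl groups would readily accept the lone pair of O2. The forecaster pictured boron reaching over to O2 with its old bond to carbon loosening. The difluoromethyl group should make O2 a slightly poorer donor and raise the barrier a little. For the energy of the whole step, the forecaster expected the new boron-oxygen bond to outweigh the lost boron-carbon bond and carry the step downhill. The forecaster mistakenly thought that the exchange of the carbon-oxygen double bond for a carbon-carbon double bond and a carbon-oxygen single bond should be roughly neutral, but on its own it is uphill, since a carbonyl π bond is stronger than an alkene π bond. The difluoromethyl group should also lower the energy of the product.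

Now for the height, with one convention first: energies are given in electronic energy at ωB97M-V/def2-TZVP//B3LYP-D3(BJ)/def2-SVP in the gas phase and a barrier is counted from the reactant at its lowest located minimum, unless something else is named. The calculation places the step at a barrier of 14.9 kcal/mol at ωB97M-V/def2-TZVP//B3LYP-D3(BJ)/def2-SVP in the gas phase, in electronic energy, above the reactant at its lowest located minimum. The blind forecast of 15.0 kcal/mol for the barrier in electronic energy above the reactant at its lowest located minimum at ωB97M-V/def2-TZVP//B3LYP-D3(BJ)/def2-SVP in the gas phase turned out 0.1 kcal/mol too high, which counts as a hit.

That is the bare electronic number, so let us go through the other kinds of energy in turn. Zero-point energy is the first term to bring in, and the step then has a barrier of 14.9 kcal/mol at ωB97M-V/def2-TZVP//B3LYP-D3(BJ)/def2-SVP in the gas phase, in electronic energy with zero-point energy, above the reactant at its lowest located minimum. The enthalpy of activation is the heat content of the saddle point minus that of the reactant, with vibrational and thermal terms included. For this step the optimised structures yield a barrier of 14.2 kcal/mol at ωB97M-V/def2-TZVP//B3LYP-D3(BJ)/def2-SVP in the gas phase, in enthalpy, above the reactant at its lowest located minimum. On to free energy, where the step comes out with a barrier of 16.3 kcal/mol at ωB97M-V/def2-TZVP//B3LYP-D3(BJ)/def2-SVP in the gas phase, in free energy (harmonic, 1 atm), above the reactant at its lowest located minimum. A different treatment of the low modes brings a barrier of 15.7 kcal/mol at ωB97M-V/def2-TZVP//B3LYP-D3(BJ)/def2-SVP in the gas phase, in free energy (low modes after Grimme, 1 atm), above the reactant at its lowest located minimum. Changing the standard state leaves a barrier of 16.3 kcal/mol at ωB97M-V/def2-TZVP//B3LYP-D3(BJ)/def2-SVP in the gas phase, in free energy (harmonic, 1 M), above the reactant at its lowest located minimum. With the low modes treated as just described, that change leaves a barrier of 15.7 kcal/mol at ωB97M-V/def2-TZVP//B3LYP-D3(BJ)/def2-SVP in the gas phase, in free energy (low modes after Grimme, 1 M), above the reactant at its lowest located minimum.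

You should also ask where the count starts. A second starting point is the minimum that the path itself begins from. Counted from there, the step has a barrier of 11.2 kcal/mol at ωB97M-V/def2-TZVP//B3LYP-D3(BJ)/def2-SVP in the gas phase, in electronic energy, above the minimum at the reactant end of the path.

Where does the step lead? The path has a reaction energy of -27.3 kcal/mol at B3LYP-D3(BJ)/def2-SVP in the gas phase, in electronic energy, between the minima at the two ends of the path. It also has a reaction energy of -25.3 kcal/mol at ωB97M-V/def2-TZVP//B3LYP-D3(BJ)/def2-SVP in the gas phase, in electronic energy, between the minima at the two ends of the path. The step shows a reaction energy of -21.6 kcal/mol at ωB97M-V/def2-TZVP//B3LYP-D3(BJ)/def2-SVP in the gas phase, in electronic energy, between the reactant and the product, each at its lowest located minimum. The blind forecast of -21.0 kcal/mol for the reaction energy in electronic energy between the reactant and the product, each at its lowest located minimum at ωB97M-V/def2-TZVP//B3LYP-D3(BJ)/def2-SVP in the gas phase turned out 0.6 kcal/mol too high, which counts as a hit.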